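`Cc1ccc([SiH2:5][C:6](C)=[O:9])cc1`

Si5 sits directly on a carbonyl carbon: in `Cc1ccc([SiH2:5][C:6](C)=[O:9])cc1` it carries two hydrogens and a benzene ring, and its fourth bond runs to C6. That ring has a methyl group para to the silicon. C6 bears a methyl group of its own and a double bond to O9, and O9 has no other neighbour, so silicon and oxygen are attached to the same carbon and stand one atom apart. Neither molecule has a formal charge anywhere. The reaction as drawn is `Cc1ccc([SiH2:5][C:6](C)=[O:9])cc1>>Cc1ccc([SiH2:5][O:9][C:6]C)cc1`. The step drawn here, read from left to right, is a 1,2-shift of silicon from carbon to oxygen in an acylsilane.

Three atoms take part: Si5, C6 and O9. Everything else stays as drawn: the benzene ring with its methyl group, the bond from that ring to Si5, the two hydrogens on Si5, and the methyl group on C6. Reading the two sides against each other gives three changes in the same step. The Si5-C6 bond breaks. The Si5-O9 bond forms. C6-O9 drops to a single bond. Reactant and product hold the same atoms, so the step is an isomerisation, with nothing taken up or given off. In `Cc1ccc([SiH2:5][O:9][C:6]C)cc1` the new link is Si5-O9, which makes O9 a bridge between silicon and carbon, and Si5 still has four neighbours, now with oxygen in the place of carbon. C6 now bears two bonds in all, one to O9 and one to its methyl group, with no hydrogen on it: a carbene carbon.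

Gas phase, electronic energies, barriers from the reactant at its lowest located minimum; the geometries come from B3LYP-D3(BJ)/def2-SVP. This step's barrier reads 35.0 kcal/mol at B3LYP-D3(BJ)/def2-SVP and 27.4 kcal/mol at ωB97M-V/def2-TZVP, a move by -7.6 kcal/mol. For that change the class's median is -6.8 kcal/mol over 41 steps computed alike; eight of ten lie between -7.7 kcal/mol and -6.7 kcal/mol; this step lies inside that span. A next step of this class computed alike: its barrier at B3LYP-D3(BJ)/def2-SVP plus the class's median, give or take 0.9 kcal/mol, is what to expect at ωB97M-V/def2-TZVP: it held in eight of ten or more of these steps. This step's own sum, 28.2 kcal/mol, misses its barrier at ωB97M-V/def2-TZVP by 0.8 kcal/mol: within the allowance; without the median added the miss is 7.6 kcal/mol; this step is itself among the 41 steps counted.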